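`Br[c:1]1[cH:5][cH:8]o[cH:7]1.N#C/[CH:4]=[CH:2]/Cl`

Six atoms make up the ring in which the bonds change: C8, C5, C1 and C7 of the bromofuran `Brc1ccoc1`, and C4 and C2 of the alkene `N#C/C=C/Cl`. With labels the step reads `Br[c:1]1[cH:5][cH:8]o[cH:7]1.N#C/[CH:4]=[CH:2]/Cl>>N#C[C@@H:4]1[C@H:8]2O[C@H:7]([C:1](Br)=[CH:5]2)[C@H:2]1Cl`.

Which bonds must change? C8-C4 forms and C7-C2 forms. C8-C5 drops to a single bond, C1-C7 drops to a single bond, and C4-C2 drops to a single bond. C5-C1 rises to a double bond. Bromine stays on C1, chlorine on C2 and the cyano group on C4. The product `N#C[C@H:4]1[C@H:2](Cl)[C@@H:7]2O[C@H:8]1[CH:5]=[C:1]2Br` keeps the furan oxygen as a bridge between C8 and C7, and the saddle point located for this step is the endo one.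

How high is the barrier of this saddle point? A convention has to be fixed to begin with: energies are given in electronic energy at ωB97M-V/def2-TZVP//B3LYP-D3(BJ)/def2-SVP in the gas phase, unless something else is named, and a barrier is counted from the separated molecules. On that footing the endo saddle point has a barrier of 19.3 kcal/mol in electronic energy above the separated molecules at ωB97M-V/def2-TZVP//B3LYP-D3(BJ)/def2-SVP in the gas phase.

From where else can the count start? With the other starting point the calculation finds a barrier of 24.5 kcal/mol in electronic energy above the complex of the two partners at ωB97M-V/def2-TZVP//B3LYP-D3(BJ)/def2-SVP in the gas phase.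

How far apart do the two zeros lie at the level of the geometry itself? There, counted from the complex of the two partners the barrier in electronic energy at B3LYP-D3(BJ)/def2-SVP in the gas phase is 7.1 kcal/mol higher than counted from the separated molecules. The depth of the complex is no sharp number here: in a double-zeta basis close partners borrow each other's basis functions, and that lowers both the complex and the transition state by a few kcal/mol against the separated molecules.

What do other levels give for the same geometries? Side by side, with the saddle point and the minima on both sides kept as optimised at B3LYP-D3(BJ)/def2-SVP, the barrier in electronic energy above the separated molecules in the gas phase comes to 15.8 kcal/mol at B3LYP-D3(BJ)/def2-SVP, 16.3 kcal/mol at M06-2X/6-31G(d), 21.9 kcal/mol at ωB97X-D/def2-TZVP and 19.3 kcal/mol at ωB97M-V/def2-TZVP.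

How does each of these stand against the geometry's own level? For one of them, going from B3LYP-D3(BJ)/def2-SVP to M06-2X/6-31G(d)//B3LYP-D3(BJ)/def2-SVP, in electronic energy in the gas phase, moves the barrier, counted from the separated molecules, by 0.5 kcal/mol, which counts as about the same. For another, going from B3LYP-D3(BJ)/def2-SVP to ωB97X-D/def2-TZVP//B3LYP-D3(BJ)/def2-SVP, in electronic energy in the gas phase, raises the barrier, counted from the separated molecules, by 6.0 kcal/mol.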